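The ring of reacting atoms at the saddle point of `[CH:8]#[N+:1][NH-:6].C1C[C:7](=[O:5])C1>>C1C[C:7]2(C1)[NH:6][N:1]=[CH:8][O:5]2` has five members: C8, N1, N6, C7 and O5, closing back on C8. The step drawn here, read from left to right, is a 1,3-dipolar cycloaddition of a nitrile imine to a carbonyl group. The nitrile imine is `[CH:8]#[N+:1][NH-:6]`, a chain of three heavy atoms. C8 is its carbon end and carries one hydrogen. C8 is triply bonded to N1, the central nitrogen, which is drawn with a formal plus charge and carries no hydrogen. N6 is the nitrogen end, singly bonded to N1, drawn with a formal minus charge and carrying one hydrogen. Neither end has a substituent of any kind: hydrogen is all that sits there. The carbonyl partner is `[O:5]=[C:7]1CCC1`, cyclobutanone. Its four-membered ring consists of C7, the carbonyl carbon, and three methylene groups, and two of these methylene groups are the ring neighbours of C7. O5 is doubly bonded to C7 and bears nothing else. Two bonds form: C8-O5 joins the carbon end of the chain to the carbonyl oxygen, and N6-C7 joins the nitrogen end to the carbonyl carbon. O5-C7 drops to a single bond. C8-N1 is drawn triple in the nitrile imine and double in the product. N1-N6 is drawn single on both sides of the arrow. No bond breaks as drawn, and no hydrogen changes its place. New in the product, `[CH:8]1=[N:1][NH:6][C:7]2(CCC2)[O:5]1`, is a five-membered ring containing two oxygen-free neighbours N1 and N6, with C7 now a spiro centre shared with the four-membered ring. The formal charges are gone. B3LYP-D3(BJ)/def2-SVP, gas phase, for energies, geometries and harmonic frequencies alike; in this class two molecules meet at the saddle point, and both barriers count from the separated molecules. The energy that vibrations keep at absolute zero, the zero-point energy, differs between starting point and saddle point: that difference is added. In electronic energy 7.9 kcal/mol, with zero-point energy 9.7 kcal/mol: this reaction's correction comes to +1.8 kcal/mol. 39 reactions of the class are counted: their median correction is +1.4 kcal/mol, and four of five run from +0.8 kcal/mol to +1.9 kcal/mol. Among these reactions a correction of +1.4 kcal/mol brought the electronic barrier to the one with zero-point energy, within a margin of 0.6 kcal/mol, in at least four cases in five. 7.9 kcal/mol plus 1.4 kcal/mol makes 9.3 kcal/mol; computed: 9.7 kcal/mol; the gap, 0.4 kcal/mol, lies inside the margin.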